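Question: how high is the barrier of the step `c1cccc(C#Cc2cc(c([c:3]c2)N(C[CH:7]=[CH2:2])C(c2ccccc2Cl)=O)OC)n1>>C(c1c[c:3]2[C@@H:7](CN(c2c(OC)c1)C(=O)c1c(cccc1)Cl)[CH2:2])#Cc1ccccn1`, and how long is the forming bond C7-C3 at its transition state?

C3 is a ring carbon with an open valence, and it stands next to the ring carbon that bears the nitrogen. That nitrogen also carries the chlorobenzoyl group and the allyl group. In the allyl group, the inner carbon C7 is double-bonded to the terminal methylene carbon C2. A methoxy group sits on the other ring carbon next to the nitrogen-bearing carbon. C7-C3 forms, C2-C7 drops to a single bond, and the open valence stands on C2 in the product. The reaction is a five-membered ring closure by an aryl radical on an allyl group.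

The forecaster reasoned that the radical at C3 was very reactive and localized. It reasoned that a strong sigma bond gained for an alkene pi bond would make the closure strongly exothermic. It expected a long forming bond at the saddle point. The forecaster judged that the torsional cost of bringing the allyl arm to C3 should raise the barrier somewhat, and that the ring fused to the arene should add to it. It expected a low barrier and a forming bond slightly shorter than in an intermolecular addition.

Now the transition state. The computed structure shows a C7-C3 distance of 2.29 Å at the saddle and a C2-C7 distance of 1.35 Å at the saddle. As to the forming bond, the guess of 2.29 Å for C7-C3 is exactly the calculated value. The alkene shows a C2-C7 separation of 1.32 Å in the path's first minimum. The ring closure gives C7-C3 at 1.52 Å at the path's end and a C2-C7 distance of 1.48 Å at the path's product end.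

Next comes the energy. The measure is gas-phase electronic energy, from the starting minimum. The source of energies and geometries is OrbMol v2, which is a neural network potential. The step has a barrier of 3.2 kcal/mol. The blind guess of 6.0 kcal/mol for the barrier lies 2.8 kcal/mol over the calculated value. Its energy balance is a reaction energy of -32.2 kcal/mol between the two end minima. The barrier rests on one initial conformer. The potential approximates ωB97M-V/def2-TZVPD.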